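`C[C:8](=O)[N:2](C)/[CH:1]=[N:4]/c1ccccc1Cl`

An acetyl group sits on N2, and N2 also carries a methyl group. N2 is joined to C1, and C1 carries a double bond to N4, which bears an ortho-chlorophenyl ring. The step as drawn is `C[C:8](=O)[N:2](C)/[CH:1]=[N:4]/c1ccccc1Cl>>C[C:8](=O)[N:4](c1ccccc1Cl)/[CH:1]=[N:2]/C`.

As drawn, from left to right, this step is a 1,3-shift of an acyl group between the two nitrogens of an amidine.

The acetyl carbon C8 has to change nitrogens: C8-N4 forms and C8-N2 breaks, while N2-C1 rises to a double bond and C1-N4 drops to a single bond.

The forecaster pictured N4 attacking C8 in a tight cyclic arrangement as C8-N2 stretched. It expected that arrangement to cost energy. It also expected the amide link to be partly sacrificed along the way. The forecaster reasoned that the built-in nucleophile should help. It expected the carbonyl oxygen to take up electron density as the ring closed.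

For the two isomers, the forecaster reasoned that the methyl group should let N2 donate strongly into the carbonyl. It expected the chlorophenyl ring to conjugate with the double bond in the reactant. In the product the forecaster expected that ring to compete for the lone pair of N4. It expected the ortho chlorine to twist the ring. N2 would then carry only a methyl group and gain nothing from conjugation. The forecaster concluded that the product should lie above the reactant.

Now for the height of the climb. What follows is electronic energy at ωB97M-V/def2-TZVP on geometries from B3LYP-D3(BJ)/def2-SVP in the gas phase wherever nothing else is named, with each barrier counted from the reactant at its lowest located minimum. The calculation arrives at a barrier in electronic energy above the reactant at its lowest located minimum at ωB97M-V/def2-TZVP//B3LYP-D3(BJ)/def2-SVP in the gas phase that comes to 40.4 kcal/mol. The blind forecast of 30.0 kcal/mol for the barrier in electronic energy above the reactant at its lowest located minimum at ωB97M-V/def2-TZVP//B3LYP-D3(BJ)/def2-SVP in the gas phase came out 10.4 kcal/mol too low.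

The corrections come next. Zero-point energy is the vibrational energy that a molecule keeps even at absolute zero. Including it brings a barrier in electronic energy with zero-point energy above the reactant at its lowest located minimum at ωB97M-V/def2-TZVP//B3LYP-D3(BJ)/def2-SVP in the gas phase that comes to 38.4 kcal/mol. The enthalpy scale has a barrier in enthalpy above the reactant at its lowest located minimum at ωB97M-V/def2-TZVP//B3LYP-D3(BJ)/def2-SVP in the gas phase that comes to 38.4 kcal/mol. Free energy comes next, with a barrier in free energy (harmonic, 1 atm) above the reactant at its lowest located minimum at ωB97M-V/def2-TZVP//B3LYP-D3(BJ)/def2-SVP in the gas phase that comes to 38.0 kcal/mol. Going from electronic energy to free energy (harmonic, 1 atm) at B3LYP-D3(BJ)/def2-SVP in the gas phase lowers the barrier, counted from the reactant at its lowest located minimum, by 2.4 kcal/mol. The low-mode treatment brings a barrier in free energy (low modes after Grimme, 1 atm) above the reactant at its lowest located minimum at ωB97M-V/def2-TZVP//B3LYP-D3(BJ)/def2-SVP in the gas phase that comes to 38.3 kcal/mol. Changing the standard state brings a barrier in free energy (harmonic, 1 M) above the reactant at its lowest located minimum at ωB97M-V/def2-TZVP//B3LYP-D3(BJ)/def2-SVP in the gas phase that comes to 38.0 kcal/mol. The same change with the low-mode treatment brings a barrier in free energy (low modes after Grimme, 1 M) above the reactant at its lowest located minimum at ωB97M-V/def2-TZVP//B3LYP-D3(BJ)/def2-SVP in the gas phase that comes to 38.3 kcal/mol.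

The minimum at the reactant end of the path is a starting point of its own. Counting from there, the path shows a barrier in electronic energy above the minimum at the reactant end of the path at ωB97M-V/def2-TZVP//B3LYP-D3(BJ)/def2-SVP in the gas phase that comes to 37.3 kcal/mol.

Where does the step lead? The path ends with a 4.3 kcal/mol reaction energy in electronic energy between the minima at the two ends of the path at ωB97M-V/def2-TZVP//B3LYP-D3(BJ)/def2-SVP in the gas phase. The same two minima also have a 5.2 kcal/mol reaction energy in electronic energy between the minima at the two ends of the path at B3LYP-D3(BJ)/def2-SVP in the gas phase. The relaxed isomers show a 3.3 kcal/mol reaction energy in electronic energy between the separate, relaxed molecules of the two sides at ωB97M-V/def2-TZVP//B3LYP-D3(BJ)/def2-SVP in the gas phase. The blind forecast of 3.0 kcal/mol for the reaction energy in electronic energy between the separate, relaxed molecules of the two sides at ωB97M-V/def2-TZVP//B3LYP-D3(BJ)/def2-SVP in the gas phase came out 0.3 kcal/mol too low, which counts as a hit.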